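How high is the barrier of this step, and which of its many numbers should I call the barrier?

Let us start with what is drawn: `COC(=O)C[C:7]#[N+:8][S-:3].c1cc([CH:4]=[CH2:9])co1>>COC(=O)C[C:7]1=[N:8][S:3][CH2:9][C@@H:4]1c1ccoc1`. Look first at the atoms that react. C7 is bonded to a methylene that carries the methyl ester, and it is drawn with a triple bond to N8, which bears the positive charge. S3 sits on N8 and bears the negative charge. In the other molecule, C4 carries the furan ring and is double-bonded to C9, a bare methylene end. The new bonds are C7-C4 and S3-C9. C4-C9 drops to a single bond, and C7-N8 is drawn double on the right. The product holds a five-membered ring.

As drawn, from left to right, this step is a 1,3-dipolar cycloaddition of a nitrile sulfide to an alkene.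

From these structures, what would one expect? The forecaster pictured the dipole as fragile and high in energy against any ring it could form. It reasoned that the two molecules were electronically well matched, and it argued that this should keep the barrier down. It also thought that this orientation would give up some stabilization from the furan ring, so it expected a barrier somewhat above the lowest that such dipoles show. The forecaster expected a strongly exothermic reaction because two sigma bonds would replace two weak pi bonds and the unstable dipole would be consumed.

Now for the ground we stand on: what follows is electronic energy at ωB97M-V/def2-TZVP on geometries from B3LYP-D3(BJ)/def2-SVP in the gas phase wherever nothing else is named, with each barrier counted from the separated molecules. The calculation places the saddle point at a barrier of 6.1 kcal/mol in electronic energy above the separated molecules at ωB97M-V/def2-TZVP//B3LYP-D3(BJ)/def2-SVP in the gas phase. The blind forecast of 13.5 kcal/mol for the barrier in electronic energy above the separated molecules at ωB97M-V/def2-TZVP//B3LYP-D3(BJ)/def2-SVP in the gas phase came out 7.4 kcal/mol too high.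

Let us climb the ladder of energies from there. The next rung is a barrier of 7.1 kcal/mol in electronic energy with zero-point energy above the separated molecules at ωB97M-V/def2-TZVP//B3LYP-D3(BJ)/def2-SVP in the gas phase. Then comes a barrier of 6.5 kcal/mol in enthalpy above the separated molecules at ωB97M-V/def2-TZVP//B3LYP-D3(BJ)/def2-SVP in the gas phase.

The free energy of activation is the free energy of the saddle point minus that of the starting state.

For this step the computed value is a barrier of 21.1 kcal/mol in free energy (harmonic, 1 atm) above the separated molecules at ωB97M-V/def2-TZVP//B3LYP-D3(BJ)/def2-SVP in the gas phase. Treating the low modes after Grimme gives a barrier of 21.7 kcal/mol in free energy (low modes after Grimme, 1 atm) above the separated molecules at ωB97M-V/def2-TZVP//B3LYP-D3(BJ)/def2-SVP in the gas phase. With the other standard state, the harmonic treatment gives a barrier of 19.2 kcal/mol in free energy (harmonic, 1 M) above the separated molecules at ωB97M-V/def2-TZVP//B3LYP-D3(BJ)/def2-SVP in the gas phase. The same change, with the low modes after Grimme, gives a barrier of 19.8 kcal/mol in free energy (low modes after Grimme, 1 M) above the separated molecules at ωB97M-V/def2-TZVP//B3LYP-D3(BJ)/def2-SVP in the gas phase.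

Where does the count begin? The calculation also has a barrier of 15.3 kcal/mol in electronic energy above the complex of the two partners at ωB97M-V/def2-TZVP//B3LYP-D3(BJ)/def2-SVP in the gas phase. The free-energy count with low modes after Grimme, from the same zero, is a barrier of 16.5 kcal/mol in free energy (low modes after Grimme, 1 atm) above the complex of the two partners at ωB97M-V/def2-TZVP//B3LYP-D3(BJ)/def2-SVP in the gas phase.

Where does the step lead? It ends with a reaction energy in electronic energy between the minima at the two ends of the path at ωB97M-V/def2-TZVP//B3LYP-D3(BJ)/def2-SVP in the gas phase that comes to -43.8 kcal/mol. It also has a reaction energy in electronic energy between the minima at the two ends of the path at B3LYP-D3(BJ)/def2-SVP in the gas phase that comes to -33.3 kcal/mol. The step carries a reaction energy in electronic energy between the separate, relaxed molecules of the two sides at ωB97M-V/def2-TZVP//B3LYP-D3(BJ)/def2-SVP in the gas phase that comes to -53.4 kcal/mol. The blind forecast of -50.0 kcal/mol for the reaction energy in electronic energy between the separate, relaxed molecules of the two sides at ωB97M-V/def2-TZVP//B3LYP-D3(BJ)/def2-SVP in the gas phase came out 3.4 kcal/mol too high.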